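`CS[C:5](=[S:4])[O:6][CH2:9]/[CH:1]=[CH:7]/c1ccccn1`

Take the ring of six atoms that the reacting atoms form at the saddle point, and walk round it with me: S4, C5, O6, C9, C1, C7, and back to S4. You need the structures in front of you, so here is the reaction as drawn: `CS[C:5](=[S:4])[O:6][CH2:9]/[CH:1]=[CH:7]/c1ccccn1>>CS[C:5]([S:4][C@@H:7](c1ccccn1)[CH:1]=[CH2:9])=[O:6]`. What can you read off the two sides? On the left, S4 is doubly bonded to C5, O6 carries C9, and C1 is doubly bonded to C7, which bears the pyridine ring. On the right, S4 carries C7, the pyridine ring is still on C7, and C9 has become a methylene end. So S4-C7 forms and O6-C9 breaks. Around the ring, C5-O6 rises to a double bond and S4-C5 drops to a single bond. Likewise, C9-C1 rises to a double bond and C1-C7 drops to a single bond.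

As drawn, from left to right, this step is a [3,3] rearrangement of an O-allylic thiono compound to the S-allylic thiolo compound, drawn as one step.

The saddle point and the minima on both sides were optimised at B3LYP-D3(BJ)/def2-SVP, and at that saddle point the ring is a chair. Every other level you meet today is a single point on those geometries. Two questions are open. How high is the barrier, and how far does its value differ from level to level?

Start at the geometry's own level. The setting, unless another is named: electronic energy, B3LYP-D3(BJ)/def2-SVP, the gas phase, with a barrier measured from the reactant at its lowest located minimum. For the saddle point, the calculation arrives at a barrier that comes to 23.7 kcal/mol above the reactant at its lowest located minimum, in electronic energy at B3LYP-D3(BJ)/def2-SVP in the gas phase. And the two ends of the step? Between them you have a reaction energy that comes to -8.5 kcal/mol between the reactant and the product, each at its lowest located minimum, in electronic energy at B3LYP-D3(BJ)/def2-SVP in the gas phase.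

Now take the next level, M06-2X/6-311+G(d,p). What is the barrier there? You now have a barrier that comes to 29.8 kcal/mol above the reactant at its lowest located minimum, in electronic energy at M06-2X/6-311+G(d,p)//B3LYP-D3(BJ)/def2-SVP in the gas phase. The two ends of the step stand at a reaction energy that comes to -8.9 kcal/mol between the reactant and the product, each at its lowest located minimum, in electronic energy at M06-2X/6-311+G(d,p)//B3LYP-D3(BJ)/def2-SVP in the gas phase. What is the shift against the geometry's own level? Going from B3LYP-D3(BJ)/def2-SVP to M06-2X/6-311+G(d,p)//B3LYP-D3(BJ)/def2-SVP, in electronic energy in the gas phase, raises the barrier, counted from the reactant at its lowest located minimum, by 6.1 kcal/mol.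

One more level remains. Its single points on the saddle point and the reactant yield a barrier that comes to 26.8 kcal/mol above the reactant at its lowest located minimum, in electronic energy at PBE0-D3(BJ)/def2-TZVP//B3LYP-D3(BJ)/def2-SVP in the gas phase. For the step as a whole, this level yields a reaction energy that comes to -10.0 kcal/mol between the reactant and the product, each at its lowest located minimum, in electronic energy at PBE0-D3(BJ)/def2-TZVP//B3LYP-D3(BJ)/def2-SVP in the gas phase. And the shift this time? Going from B3LYP-D3(BJ)/def2-SVP to PBE0-D3(BJ)/def2-TZVP//B3LYP-D3(BJ)/def2-SVP, in electronic energy in the gas phase, raises the barrier, counted from the reactant at its lowest located minimum, by 3.1 kcal/mol.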